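`C[S@@:1](=[O:7])[S:8][CH2:6]c1ccc(C#N)cc1`

Question: which bonds change in this step, between which named atoms, and what does the calculation make of its two sides? On the reactant side, S1 carries a methyl group and the doubly bonded oxygen O7, and its third partner is S8. Next to S8 stands C6, a methylene carbon that carries H6 and a phenyl ring with a cyano group at its para position. The step as drawn is `C[S@@:1](=[O:7])[S:8][CH2:6]c1ccc(C#N)cc1>>C[S:1][OH:7].N#Cc1ccc([CH:6]=[S:8])cc1`. As drawn, from left to right, this step is a syn elimination of a thiosulfinate over five centres, giving a thiocarbonyl compound and a sulfenic acid. The reactant side is one molecule, the thiosulfinate `C[S@@:1](=[O:7])[S:8][CH2:6]c1ccc(C#N)cc1`, and S1 is a stereocentre in it. The product side is two molecules: the sulfenic acid `C[S:1][OH:7]` and the thiocarbonyl compound `N#Cc1ccc([CH:6]=[S:8])cc1`. The new bond on the product side is H6-O7, which makes O7 the hydroxyl oxygen of the sulfenic acid. Two bonds are gone: H6-C6 and S8-S1. S1 and S8 belong to different molecules on the product side, S1 to the sulfenic acid and S8 to the thiocarbonyl compound. S1-O7 drops to a single bond, and S1 is no stereocentre in the sulfenic acid. C6-S8 rises to a double bond, and C6 carries one hydrogen in the thiocarbonyl compound. At the transition state the reacting atoms form a ring of five atoms. Both reaction energies are taken between the separate, relaxed molecules of the two sides, the reactant side's energy being taken off the product side's; everything here is at B3LYP-D3(BJ)/def2-SVP in the gas phase, the geometries and harmonic frequencies too; the class is one in which one molecule becomes two. This step has an electronic reaction energy of 14.2 kcal/mol; with zero-point energy it stands at 12.1 kcal/mol: a correction of -2.1 kcal/mol. The correction is a change in zero-point energy, the energy that every vibration keeps even at absolute zero: where one molecule splits, some of its vibrations turn into translation and rotation of the two parts, which takes from the product side's zero-point energy. Taking every class together, over 8,144 computed steps in which one molecule becomes two, none larger than 24 non-hydrogen atoms, -3.8 kcal/mol is the median correction, and from -5.0 kcal/mol to -2.4 kcal/mol lie four in five; for a step whose class is not counted, that gives: electronic reaction energy less 3.8 kcal/mol, margin 1.4 kcal/mol. Among 83 counted steps of this class the median correction is -2.5 kcal/mol; -2.8 kcal/mol to -2.0 kcal/mol holds four in five; this step's own correction lies inside that range. With the class known, take 2.5 kcal/mol off a further step's electronic reaction energy to get the one with zero-point energy, with a margin of 0.5 kcal/mol, as far as that range reaches from the median; the margins told here describe the correction's spread, not the reaction energy's accuracy. Worked on this step, the rule by the count of molecules gives 10.4 kcal/mol; computed: 12.1 kcal/mol; 1.7 kcal/mol apart, outside the count's margin of 1.4 kcal/mol. With the class's median instead, 14.2 kcal/mol less 2.5 kcal/mol makes 11.7 kcal/mol, 0.4 kcal/mol away from the computed 12.1 kcal/mol, inside the class's margin of 0.5 kcal/mol; here the class's rule comes nearer.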